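Let us start with what hangs on the reacting atoms in `CS(=O)(=O)n1[cH:4][cH:5][cH:7][cH:8]1.C1CC([CH:3]=[O:6])C1>>CS(=O)(=O)N1[C@H:4]2[CH:5]=[CH:7][C@@H:8]1[O:6][C@H:3]2C1CCC1`. The ring nitrogen between C4 and C8 carries a methylsulfonyl group, and C5 and C7 each carry a hydrogen. C3 bears a cyclobutyl ring and a hydrogen, and it is double-bonded to O6.

As drawn, from left to right, this step is a hetero-Diels-Alder reaction of a diene with a heterodienophile.

We mark the changes on the board. C4-C3 and C8-O6 form as new bonds. C5-C7 rises to a double bond, while C4-C5, C7-C8 and C3-O6 each drop to a single bond. At the saddle point the reacting atoms form a ring of six atoms, and this path is exo with cyclobutyl as the reference group.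

How costly should this be from the structures alone? The forecaster reasoned that the pyrrole ring would sacrifice a real stabilization as C4 and C8 become tetrahedral. It argued that the carbonyl should be a reluctant partner with a plain cyclobutyl group on C3. For the overall balance, the new single bonds would be paid for by two lost pi bonds and the lost ring stabilization. The one-atom nitrogen bridge should cost something further. The forecaster concluded that the reaction energy would lie close to thermoneutral.

One convention comes onto the board here: unless something else is named, an energy here is an electronic energy at ωB97M-V/def2-TZVP on geometries from B3LYP-D3(BJ)/def2-SVP in the gas phase and a barrier is counted from the separated molecules. The calculation arrives at a barrier of 29.7 kcal/mol above the separated molecules, in electronic energy at ωB97M-V/def2-TZVP//B3LYP-D3(BJ)/def2-SVP in the gas phase. The blind forecast of 31.0 kcal/mol for the barrier in electronic energy above the separated molecules at ωB97M-V/def2-TZVP//B3LYP-D3(BJ)/def2-SVP in the gas phase came out 1.3 kcal/mol too high, which counts as a hit.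

Now we walk through the kinds of energy from that bare electronic value. Next on the board is a barrier of 31.8 kcal/mol above the separated molecules, in electronic energy with zero-point energy at ωB97M-V/def2-TZVP//B3LYP-D3(BJ)/def2-SVP in the gas phase. The enthalpy of activation is the enthalpy difference between the saddle point and the starting molecules, with zero-point and thermal energies included in both. For that quantity we write down a barrier of 30.8 kcal/mol above the separated molecules, in enthalpy at ωB97M-V/def2-TZVP//B3LYP-D3(BJ)/def2-SVP in the gas phase. Free energy brings us to a barrier of 46.1 kcal/mol above the separated molecules, in free energy (harmonic, 1 atm) at ωB97M-V/def2-TZVP//B3LYP-D3(BJ)/def2-SVP in the gas phase. Treating the low modes after Grimme, we have a barrier of 46.5 kcal/mol above the separated molecules, in free energy (low modes after Grimme, 1 atm) at ωB97M-V/def2-TZVP//B3LYP-D3(BJ)/def2-SVP in the gas phase. Changing the standard state gives a barrier of 44.3 kcal/mol above the separated molecules, in free energy (harmonic, 1 M) at ωB97M-V/def2-TZVP//B3LYP-D3(BJ)/def2-SVP in the gas phase, and with the Grimme treatment as well we reach a barrier of 44.6 kcal/mol above the separated molecules, in free energy (low modes after Grimme, 1 M) at ωB97M-V/def2-TZVP//B3LYP-D3(BJ)/def2-SVP in the gas phase.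

Let us keep the geometries and change the functional. Keeping the structures of the saddle point and of the minima on both sides as B3LYP-D3(BJ)/def2-SVP gave them, the barrier in electronic energy above the separated molecules in the gas phase is 26.7 kcal/mol at B3LYP-D3(BJ)/def2-SVP, 27.4 kcal/mol at PBE0-D3(BJ)/def2-TZVP, 32.7 kcal/mol at ωB97X-D/def2-TZVP and 29.7 kcal/mol at ωB97M-V/def2-TZVP. We put two comparisons beside that row. With B3LYP-D3(BJ)/def2-SVP as the reference, PBE0-D3(BJ)/def2-TZVP//B3LYP-D3(BJ)/def2-SVP moves the barrier, counted from the separated molecules, by no more than 0.7 kcal/mol, in electronic energy in the gas phase: the two values count as about the same. With B3LYP-D3(BJ)/def2-SVP as the reference, ωB97X-D/def2-TZVP//B3LYP-D3(BJ)/def2-SVP gives a barrier, counted from the separated molecules, that is 6.0 kcal/mol higher, in electronic energy in the gas phase.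

Continuum solvent goes on the board at the end. At B3LYP-D3(BJ)/def2-SVP, in electronic energy, a conductor-like polarizable continuum model of toluene in place of the gas phase moves the barrier, counted from the separated molecules, by 0.9 kcal/mol: the two values count as about the same. Staying with toluene, at B3LYP-D3(BJ)/def2-SVP, in electronic energy, the SMD (solvation model based on density) continuum model of toluene in place of the gas phase raises the barrier, counted from the separated molecules, by 2.3 kcal/mol. Moving to acetonitrile, at B3LYP-D3(BJ)/def2-SVP, in electronic energy, a conductor-like polarizable continuum model of acetonitrile in place of the gas phase raises the barrier, counted from the separated molecules, by 1.7 kcal/mol. Our remaining model gives this: at B3LYP-D3(BJ)/def2-SVP, in electronic energy, the SMD (solvation model based on density) continuum model of acetonitrile in place of the gas phase raises the barrier, counted from the separated molecules, by 2.4 kcal/mol.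

Where does the step lead? The path ends at a reaction energy of 16.0 kcal/mol between the minima at the two ends of the path, in electronic energy at ωB97M-V/def2-TZVP//B3LYP-D3(BJ)/def2-SVP in the gas phase. The geometry's own level gives a reaction energy of 23.4 kcal/mol between the minima at the two ends of the path, in electronic energy at B3LYP-D3(BJ)/def2-SVP in the gas phase. The two sides as separate molecules stand at a reaction energy of 7.4 kcal/mol between the separate, relaxed molecules of the two sides, in electronic energy at ωB97M-V/def2-TZVP//B3LYP-D3(BJ)/def2-SVP in the gas phase. The blind forecast of -1.0 kcal/mol for the reaction energy in electronic energy between the separate, relaxed molecules of the two sides at ωB97M-V/def2-TZVP//B3LYP-D3(BJ)/def2-SVP in the gas phase came out 8.4 kcal/mol too low.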